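I start at the reactant end of the path, with the step as drawn: `c1ccc([C:2]#[N+:6][S-:9])cc1.c1cc(C[C:3]#[CH:4])co1>>c1ccc(-[c:2]2[n:6][s:9][cH:4][c:3]2Cc2ccoc2)cc1`. I read the left side. There are two partners. One partner has a phenyl ring that carries C2. C2 is triple-bonded to N6. N6 carries S9. N6 has a formal plus charge and S9 a formal minus charge. So this partner is a chain of three atoms, C2, N6 and S9, on a phenyl ring. The other partner has a terminal triple bond between C3 and C4. C4 holds the hydrogen. C3 holds a methylene group. That group leads to a five-membered ring with one oxygen.

Now the right side. I count a new five-membered ring. Its atoms are C2, N6, S9, C4 and C3. The phenyl ring stays on C2 and the methylene group stays on C3. Two bonds form. C2-C3 is one new bond. S9-C4 is the other. C2-N6 and C3-C4 are drawn triple on the left and stand in the new ring on the right. The hydrogen stays on C4. N6 and S9 stay joined. As drawn, from left to right, this step is a 1,3-dipolar cycloaddition of a nitrile sulfide to an alkyne.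

From here on I need numbers. I fix the terms. Unless something else is named, barriers are counted from the complex of the two partners and given in electronic energy, in the gas phase, at B3LYP-D3(BJ)/def2-SVP. Bond orders are Wiberg bond orders in the IAO basis and charges are IAO charges.

Now I go to the two pairs of atoms that must join: C2 with C3, and S9 with C4. Where do they stand at the start of the stretch, and what is the energy there? The point at 3% of the stretch of the path in which the bonds change has an electronic energy at B3LYP-D3(BJ)/def2-SVP in the gas phase of 11.5 kcal/mol above the complex of the two partners, with 2.67 Å for C2-C3 (bond order 0.06), 2.82 Å for S9-C4 (0.09).

How high is the climb? The calculation finds a barrier of 16.5 kcal/mol at B3LYP-D3(BJ)/def2-SVP in the gas phase, in electronic energy, above the complex of the two partners. Beside it stands a barrier of 18.5 kcal/mol at ωB97M-V/def2-TZVP//B3LYP-D3(BJ)/def2-SVP in the gas phase, in electronic energy, above the complex of the two partners. Where does the transition state lie? The transition state lies at 26% of the stretch of the path in which the bonds change. How far have the bond changes come there? Judged by how far the bond changes have come at the transition state, 21% on average (under 40% early, over 60% late), the transition state is early; the per cent of the stretch says where it lies on the way, which is another measure. Along the path the bonds change in one stage.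

I turn back to C2-C3 and S9-C4. What lengths and bond orders do they carry past the transition state? The point at 76% of the stretch of the path in which the bonds change has an electronic energy at B3LYP-D3(BJ)/def2-SVP in the gas phase of 33.0 kcal/mol below the complex of the two partners, with 1.60 Å for C2-C3 (bond order 1.02), 2.16 Å for S9-C4 (0.93). The point at 76% of that stretch is not the path's end: its energy stands 34.5 kcal/mol above the minimum at the product end of the path. Overall the calculation gives a -67.5 kcal/mol reaction energy at B3LYP-D3(BJ)/def2-SVP in the gas phase, in electronic energy, between the minima at the two ends of the path. On the same geometries the more reliable ωB97M-V/def2-TZVP gives this step a reaction energy of -75.9 kcal/mol.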